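What can be read off before any number is trusted? The reaction as drawn is `c1ccc([CH:3]=[N+:6]=[N-:9])cc1.COCC[C:4]#[CH:1]>>COCC[C:4]1=[CH:1][N:9]=[N:6][C@@H:3]1c1ccccc1`. In the diazo compound `[N-:9]=[N+:6]=[CH:3]c1ccccc1` the phenyl ring sits on C3, and N9 is the terminal nitrogen. The alkyne carries its chain on C4, and C1 is its terminal carbon. Two bonds form, C3-C4 and N9-C1, and a ring of five atoms closes. The second member keeps the same diazo compound and takes the alkyne `[CH:1]#[C:4]Cc1ncco1`. In both members a methylene stands on C4. That methylene bears the methoxymethyl group in one member and the oxazol-2-yl ring in the other. The change sits on that methylene, next to C4 and on no reacting atom.

What should this change do to the barrier? The forecaster reasoned that the diazo compound would act as the nucleophilic partner and that the barrier would depend on how low the alkyne's accepting orbital lay. The forecaster judged that the methoxymethyl chain would behave as an ordinary alkyl group with a weak inductive pull. It expected the oxazol-2-yl ring to withdraw density from the triple bond through the single methylene and so to lower that orbital. It expected the effect to stay limited because the ring would not be conjugated with the alkyne. The forecaster concluded that the oxazol-2-yl member would have the lower barrier and put a figure on the gap.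

Unless the sentence names something else, read every energy as electronic energy at ωB97M-V/def2-TZVP on geometries from B3LYP-D3(BJ)/def2-SVP in the gas phase and every barrier as measured from the separated molecules. On the direction, the blind forecast that the oxazol-2-yl member would have the lower barrier holds: the barrier in electronic energy above the separated molecules at ωB97M-V/def2-TZVP//B3LYP-D3(BJ)/def2-SVP in the gas phase for the oxazol-2-yl member, 13.4 kcal/mol, is lower than that for the methoxymethyl member, 18.4 kcal/mol. The blind forecast of 1.2 kcal/mol for the gap by which the oxazol-2-yl member would lie below the other, both barriers taken in electronic energy above the separated molecules at ωB97M-V/def2-TZVP//B3LYP-D3(BJ)/def2-SVP in the gas phase, came out 3.8 kcal/mol too small. How far apart do the two members stand? The barrier in electronic energy above the separated molecules at ωB97M-V/def2-TZVP//B3LYP-D3(BJ)/def2-SVP in the gas phase of the oxazol-2-yl member lies 5.0 kcal/mol below that of the methoxymethyl member.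

What has to be known next is where each new bond stands at the transition state, and for that the terms need fixing: by bond order is meant the Wiberg bond order in the IAO basis, by charge the IAO charge, at B3LYP-D3(BJ)/def2-SVP. The carbon beside the changed methylene is C4. The bond to ask about is therefore C3-C4, and then N9-C1 at the terminal carbon. Within the methoxymethyl member the two can be set against each other: at the transition state of the methoxymethyl member, C3-C4 and N9-C1 are about equally far along. Across the pair, the distances and the charges on the reacting atoms need checking: the two members are about the same in the C3-C4 distance, the N9-C1 distance, the charge on C3, the charge on N9, the charge on C4 and the charge on C1, all at the transition state.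

Where on the path does the saddle point stand? The transition state is early in both members. And where does the step end, once the ring has closed? The reaction energy in electronic energy between the separate, relaxed molecules of the two sides at ωB97M-V/def2-TZVP//B3LYP-D3(BJ)/def2-SVP in the gas phase for the methoxymethyl member, -54.0 kcal/mol, is higher than that for the oxazol-2-yl member, -55.9 kcal/mol.

One check remains: with the method that supplied the geometries, how high are the two barriers? The barrier in electronic energy above the separated molecules at B3LYP-D3(BJ)/def2-SVP in the gas phase for the methoxymethyl member, 14.3 kcal/mol, is higher than that for the oxazol-2-yl member, 8.6 kcal/mol.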